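`[BH3-:4][NH3+:1].C/[CH:3]=[N:9]/c1ccc(Cl)cc1>>[BH2:4][NH2:1].C[CH2:3][NH:9]c1ccc(Cl)cc1`

`[BH3-:4][NH3+:1].C/[CH:3]=[N:9]/c1ccc(OC(F)(F)F)cc1>>[BH2:4][NH2:1].C[CH2:3][NH:9]c1ccc(OC(F)(F)F)cc1`

As drawn, from left to right, either reaction is a transfer of two hydrogens from an amine borane to an imine.

What stays the same in both reactions: the amine borane, the reacting part of the imine, and every bond change. The amine borane has B4 bonded to N1, with three hydrogens on each atom, a formal negative charge on B4 and a formal positive charge on N1. H1 is one of the hydrogens on N1, and H4 is one of those on B4. The imine has C3 double-bonded to N9. C3 also carries a methyl group and one hydrogen, and N9 carries a benzene ring.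

Bond changes, with the same labels for the chloro member and the trifluoromethoxy member: H1-N1 breaks and H1-N9 forms, which takes H1 from one nitrogen to the other. B4-H4 breaks and H4-C3 forms, which takes H4 from boron to carbon. C3-N9 drops to a single bond.

The one changed group is the ring substituent: a chlorine atom in the chloro member, a trifluoromethoxy group bound through its oxygen in the trifluoromethoxy member. It sits para to the ring carbon bonded to N9, so it stands on no reacting atom and on no neighbour of one.

Products: a neutral aminoborane, with two hydrogens each on B4 and N1, and a secondary amine. In that amine, C3 has two hydrogens and forms an ethyl group with its methyl group, while N9 holds the former H1, the ethyl group and the substituted ring.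

No structure is optimised anew for either level: the geometries are those of B3LYP-D3(BJ)/def2-SVP; the two barriers have the same kind of zero: the separated molecules; at 1.0 kcal/mol or less a gap counts as too close to call; the numbers compared are electronic energies in the gas phase.

At M06-2X/def2-TZVP the calculation gives 9.2 kcal/mol for the chloro member and 7.5 kcal/mol for the trifluoromethoxy member, a gap of 1.7 kcal/mol with the trifluoromethoxy member as the lower.

At ωB97M-V/def2-TZVP one finds a barrier of 11.3 kcal/mol for the chloro member and of 9.7 kcal/mol for the trifluoromethoxy member: the trifluoromethoxy member has the lower barrier, by 1.6 kcal/mol.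

Between M06-2X/def2-TZVP and ωB97M-V/def2-TZVP the two barriers move by +2.1 kcal/mol (the chloro member) and +2.2 kcal/mol (the trifluoromethoxy member); the gap between the two, counted as the trifluoromethoxy member's barrier less the chloro member's, changes from -1.7 kcal/mol to -1.6 kcal/mol, by 0.1 kcal/mol.

For the 148 pairs counted in this class, which 122 reactions make up, the sizes of the moves have these medians: 1.8 kcal/mol for a barrier, 0.3 kcal/mol for a gap; for eight of ten gaps the move is 0.6 kcal/mol or less; 90 of the pairs have a gap that is called at M06-2X/def2-TZVP: at ωB97M-V/def2-TZVP the order is kept in 80 of these, turned round in none and too close to call in 10; the count takes in this pair too.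

For a further pair of this class, the gap at ωB97M-V/def2-TZVP is usually found within 0.6 kcal/mol of the gap at M06-2X/def2-TZVP; against a gap's 0.3 kcal/mol, a barrier's own median move is 1.8 kcal/mol: twice as much or more; what is counted is what the change of level does to a pair's gap, not the error of either level.

For this pair the gap's move is 0.1 kcal/mol: within the 0.6 kcal/mol that covers eight cases of ten; and the order stands: the lower barrier is the trifluoromethoxy member's at M06-2X/def2-TZVP and at ωB97M-V/def2-TZVP.

How often such an estimate holds was counted on some computed cases of the class; for further cases it may hold less often.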